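Question: what does "the barrier" of the cycloaddition `CO[c:5]1[cH:6][cH:2]o[cH:1]1.O=C[CH:3]=[CH2:7]>>CO[C:5]1=[CH:6][C@H:2]2O[C@@H:1]1[CH2:7][C@@H:3]2C=O` mean, and how many correct values does a single saddle point carry?

Start with the structures as drawn. In `CO[c:5]1[cH:6][cH:2]o[cH:1]1` the ring oxygen sits between C1 and C2, and the methoxy group stands on C5, next to C1. In `O=C[CH:3]=[CH2:7]` the aldehyde group stands on C3, while C7 is a methylene end. C2-C3 forms and C1-C7 forms, which gives `CO[C:5]1=[CH:6][C@H:2]2O[C@@H:1]1[CH2:7][C@@H:3]2C=O`. C6-C5 rises to a double bond, and C3-C7 drops to a single bond. At the transition state the reacting atoms form a ring of six atoms, in the exo arrangement, with the aldehyde carbonyl group s-cis to the reacting C3-C7 double bond. How high is the saddle point, and how does the value depend on what is counted?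

A convention comes before any value: energies are given in electronic energy at ωB97M-V/def2-TZVP//B3LYP-D3(BJ)/def2-SVP in the gas phase, unless something else is named, and a barrier is counted from the separated molecules. The calculation gives a barrier in electronic energy above the separated molecules at ωB97M-V/def2-TZVP//B3LYP-D3(BJ)/def2-SVP in the gas phase that comes to 15.5 kcal/mol.

Now the kind of energy, one kind after another. With vibrations at rest included, going from electronic energy to electronic energy with zero-point energy at B3LYP-D3(BJ)/def2-SVP in the gas phase raises the barrier, counted from the separated molecules, by 1.7 kcal/mol. For the thermal step, going from electronic energy to enthalpy at B3LYP-D3(BJ)/def2-SVP in the gas phase moves the barrier, counted from the separated molecules, by 1.0 kcal/mol, which counts as about the same. Then comes the free energy, where the computed result is a barrier in free energy (harmonic, 1 atm) above the separated molecules at ωB97M-V/def2-TZVP//B3LYP-D3(BJ)/def2-SVP in the gas phase that comes to 29.8 kcal/mol. How are the soft vibrations handled? In the treatment after Grimme, the entropy of each vibration is placed between that of a harmonic oscillator and that of a free rotor, closer to the rotor the softer the vibration is, while zero-point energy and enthalpy stay harmonic. Treated this way, the saddle point has a barrier in free energy (low modes after Grimme, 1 atm) above the separated molecules at ωB97M-V/def2-TZVP//B3LYP-D3(BJ)/def2-SVP in the gas phase that comes to 30.2 kcal/mol. What does the standard state do? With the harmonic entropies the answer is a barrier in free energy (harmonic, 1 M) above the separated molecules at ωB97M-V/def2-TZVP//B3LYP-D3(BJ)/def2-SVP in the gas phase that comes to 27.9 kcal/mol, and with the Grimme entropies it is a barrier in free energy (low modes after Grimme, 1 M) above the separated molecules at ωB97M-V/def2-TZVP//B3LYP-D3(BJ)/def2-SVP in the gas phase that comes to 28.3 kcal/mol.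

Last, the level of theory on unchanged geometries. Side by side, with the saddle point and the minima on both sides kept as optimised at B3LYP-D3(BJ)/def2-SVP, the barrier in electronic energy above the separated molecules in the gas phase comes to 10.6 kcal/mol at B3LYP-D3(BJ)/def2-SVP, 17.5 kcal/mol at B3LYP/6-31G(d), 13.4 kcal/mol at M06-2X/6-311+G(d,p), 7.2 kcal/mol at PBE0-D3(BJ)/def2-SVP and 15.5 kcal/mol at ωB97M-V/def2-TZVP. What is each shift against the level of the geometry? For one functional, set against B3LYP-D3(BJ)/def2-SVP, B3LYP/6-31G(d)//B3LYP-D3(BJ)/def2-SVP raises the barrier, counted from the separated molecules, by 6.9 kcal/mol, both in electronic energy in the gas phase. For another, set against B3LYP-D3(BJ)/def2-SVP, M06-2X/6-311+G(d,p)//B3LYP-D3(BJ)/def2-SVP raises the barrier, counted from the separated molecules, by 2.8 kcal/mol, both in electronic energy in the gas phase. For the remaining one, set against B3LYP-D3(BJ)/def2-SVP, PBE0-D3(BJ)/def2-SVP//B3LYP-D3(BJ)/def2-SVP lowers the barrier, counted from the separated molecules, by 3.4 kcal/mol, both in electronic energy in the gas phase.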